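In the step `[CH2:1]=[N+:5]=[N-:2].C/[CH:9]=[CH:8]\C=O>>C[C@@H:9]1[CH2:1][N:5]=[N:2][C@@H:8]1C=O`, the aldehyde group sits on C8 and a methyl group sits on C9, and these two groups stand cis across the double bond C9-C8. On the other partner, C1 is a methylene end, N5 is the middle nitrogen with the formal positive charge, and N2 is the end nitrogen with the formal negative charge. The step drawn here, read from left to right, is a 1,3-dipolar cycloaddition of a diazo compound to an alkene. Two new bonds form, C1-C9 and N2-C8. C1-N5 and C9-C8 each drop to a single bond, and the product is a five-membered ring of C1, N5, N2, C8 and C9.

The forecaster reasoned that C1 should attach to C9 and that N2 should then close onto C8. The forecaster expected the aldehyde group to make the barrier lower than for an alkene without it. The forecaster thought the methyl group and the cis geometry would add a little to the barrier. It judged that the s-cis arrangement of the aldehyde group would cost some conjugation and push this path above the best alternative. The forecaster reasoned that trading two pi bonds for two sigma bonds should make the step strongly downhill.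

How high is the pass between the two sides? The setting, unless another is named: electronic energy, ωB97M-V/def2-TZVP//B3LYP-D3(BJ)/def2-SVP, the gas phase, with a barrier measured from the separated molecules. The calculation arrives at a barrier of 10.9 kcal/mol above the separated molecules, in electronic energy at ωB97M-V/def2-TZVP//B3LYP-D3(BJ)/def2-SVP in the gas phase. The blind forecast of 14.0 kcal/mol for the barrier in electronic energy above the separated molecules at ωB97M-V/def2-TZVP//B3LYP-D3(BJ)/def2-SVP in the gas phase came out 3.1 kcal/mol too high.

One saddle point can carry several numbers, depending on the method applied to it. Keeping the structures of the saddle point and of the minima on both sides as B3LYP-D3(BJ)/def2-SVP gave them, the barrier in electronic energy above the separated molecules in the gas phase is 7.6 kcal/mol at B3LYP-D3(BJ)/def2-SVP, 12.2 kcal/mol at B3LYP/6-31G(d), 5.9 kcal/mol at B3LYP-D3(BJ)/6-31G(d) and 10.9 kcal/mol at ωB97M-V/def2-TZVP. Taking one comparison, from B3LYP-D3(BJ)/def2-SVP to B3LYP/6-31G(d)//B3LYP-D3(BJ)/def2-SVP the barrier, counted from the separated molecules, rises by 4.6 kcal/mol; both barriers are in electronic energy in the gas phase. In the other comparison, from B3LYP-D3(BJ)/def2-SVP to B3LYP-D3(BJ)/6-31G(d)//B3LYP-D3(BJ)/def2-SVP the barrier, counted from the separated molecules, falls by 1.7 kcal/mol; both barriers are in electronic energy in the gas phase.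

Past the saddle point, the path reaches the ring `C[C@@H]1CN=N[C@@H]1C=O`. The step shows a -29.5 kcal/mol reaction energy between the minima at the two ends of the path, in electronic energy at ωB97M-V/def2-TZVP//B3LYP-D3(BJ)/def2-SVP in the gas phase. The same path carries a -21.4 kcal/mol reaction energy between the minima at the two ends of the path, in electronic energy at B3LYP-D3(BJ)/def2-SVP in the gas phase. The calculation also reports a -35.5 kcal/mol reaction energy between the separate, relaxed molecules of the two sides, in electronic energy at ωB97M-V/def2-TZVP//B3LYP-D3(BJ)/def2-SVP in the gas phase. The blind forecast of -36.0 kcal/mol for the reaction energy in electronic energy between the separate, relaxed molecules of the two sides at ωB97M-V/def2-TZVP//B3LYP-D3(BJ)/def2-SVP in the gas phase came out 0.5 kcal/mol too low, which counts as a hit.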